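`CC(=O)c1cc[c:1]([O:8]/[C:3](C(F)(F)F)=[N:6]/C)cc1`

The ring carbon C1 belongs to a benzene ring with an acetyl group para to it. C1 carries O8, and O8 is joined to C3. C3 bears a trifluoromethyl group and a double bond to N6, and N6 carries a methyl group. Drawn as a reaction, the step is `CC(=O)c1cc[c:1]([O:8]/[C:3](C(F)(F)F)=[N:6]/C)cc1>>CC(=O)c1cc[c:1]([N:6](C)[C:3](C(F)(F)F)=[O:8])cc1`. C1-N6 forms and C1-O8 breaks, while O8-C3 rises to a double bond and C3-N6 drops to a single bond. The step drawn here, read from left to right, is a Chapman rearrangement.

From the structures one would expect N6 to attack C1 and displace O8 through a loop made of C1, O8, C3 and N6. The forecaster reasoned that the reach across this loop would be the main source of the barrier. The acetyl group should take up negative charge gathering on the ring when N6 adds to C1, and that should lower the barrier. The trifluoromethyl group on C3 should blunt the nucleophilicity of N6, yet it should also make O8 a better leaving group. The forecaster reasoned that these effects would partly cancel. For the sequence, the forecaster argued that the new bond would build before the old one let go. The ring should hold the extra charge while O8 stayed attached. So C1-N6 should shorten first, and C1-O8 should lengthen only once the attack had gone some way. The transition state should sit roughly midway along the path. The forecaster concluded that attack and departure would separate across a single saddle, and that the path would show two distinguishable stages.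

Unless something else is named, an energy here is an electronic energy at B3LYP-D3(BJ)/def2-SVP in the gas phase, and a barrier is counted from the minimum at the reactant end of the path. Bond orders are Wiberg bond orders in the IAO basis and charges are IAO charges. For the bonds at C1, the calculation finds that at 26% of the stretch of the path in which the bonds change the electronic energy at B3LYP-D3(BJ)/def2-SVP in the gas phase is 34.2 kcal/mol above the minimum at the reactant end of the path, with C1-N6 at 2.02 Å (bond order 0.22), C1-O8 at 1.56 Å (0.79).

Where does the transition state lie? The transition state comes at 44% of the stretch of the path in which the bonds change. The blind forecast that the transition state would be central holds: judged by how far the bond changes have come at the transition state, 46% on average (under 40% early, over 60% late), the transition state is central; the per cent of the stretch says where it lies on the way, which is another measure. The calculation puts the climb to this saddle at a 42.2 kcal/mol barrier in electronic energy above the minimum at the reactant end of the path at ωB97M-V/def2-TZVP//B3LYP-D3(BJ)/def2-SVP in the gas phase, and the path's own profile at a 41.5 kcal/mol barrier in electronic energy above the minimum at the reactant end of the path at B3LYP-D3(BJ)/def2-SVP in the gas phase. The blind forecast of 38.0 kcal/mol for the barrier in electronic energy above the minimum at the reactant end of the path at B3LYP-D3(BJ)/def2-SVP in the gas phase came out 3.5 kcal/mol too low.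

How far along the stretch does each bond at C1 reach the midpoint of its change? C1-N6 reaches half of its change at 45% of the stretch of the path in which the bonds change, and C1-O8 reaches half of its change at 47% of that stretch. The sequence: the blind forecast that C1-N6 would change before C1-O8 along the path stays open: the calculation does not settle it. The forecast that the path would run in two stages does not hold: the path runs in one stage.

For C1-N6 and C1-O8 once more, at 96% of the stretch of the path in which the bonds change the electronic energy at B3LYP-D3(BJ)/def2-SVP in the gas phase is 0.2 kcal/mol below the minimum at the reactant end of the path, with C1-N6 at 1.48 Å (bond order 0.94), C1-O8 at 2.29 Å (0.03). At 96% of that stretch the path is not yet at its end: the energy there lies 19.6 kcal/mol above the minimum at the product end of the path. A reaction energy of -19.8 kcal/mol in electronic energy between the minima at the two ends of the path at B3LYP-D3(BJ)/def2-SVP in the gas phase.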